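The forecaster had before it only the two drawn structures, the list of bonds that change, and the level and medium of the calculation. It had no energy, no length and no bond order. The reactant `CC1[N:9]=[N:8][C:7](=O)[NH:4]1` is a ring of five atoms in which N4 carries a hydrogen and is joined to the carbonyl carbon C7, while N8 links C7 to N9. The product `CC1[NH:4][N:9]1[N:8]=[C:7]=O` keeps the carbon that bears the methyl group between N4 and N9 in a ring of three atoms, and N9 carries the chain that runs from N8 through C7 to the oxygen. With labels the step is `CC1[N:9]=[N:8][C:7](=O)[NH:4]1>>CC1[N:9]([N:8]=[C:7]=O)[NH:4]1`. N4-C7 breaks and N4-N9 forms. The reacting atoms N4, C7, N8 and N9 form a ring of four atoms at the transition state.

From these structures the forecaster pictured N4 sliding from C7 across to N9 in a single shift. The forecaster judged the product end costly, and it reasoned that the small ring with two nitrogen atoms should weigh on the energy. On the usual argument the transition state was then expected to be late and to look like the product. The forecaster thought that such a shift of a nitrogen atom along a chain of heteroatoms should be unfavourable in orbital terms. It reasoned that the ring should force an awkward bridged arrangement, so the barrier was expected to be large. For the geometry the forecaster pictured N4 bridging C7 and N9. The breaking bond was expected to be stretched beyond a normal single bond, while the forming bond should be the closer contact of the two.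

The geometry of the saddle point comes before any energy. The optimised structure has a single imaginary frequency of 714i cm-1, and the path runs in one stage. In this structure the forming contact appears as N4-N9 measuring 1.79 Å at the transition state, to be set beside N4-N9 measuring 1.49 Å at the product end of the path. On this contact, the blind forecast of 1.85 Å for N4-N9 at the transition state is 0.06 Å longer than the calculated value and counts as a hit. The bond from N4 to the carbonyl carbon starts with N4-C7 measuring 1.37 Å at the reactant end of the path, and the saddle point shows N4-C7 measuring 1.66 Å at the transition state. The forecast of 2.05 Å for N4-C7 is 0.39 Å longer than the calculated value. The guess that the forming bond would be the closer contact does not hold: the breaking bond is the shorter of the two.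

How far each bond has come is a matter of bond orders; by bond order is meant the Wiberg bond order in the IAO basis, by charge the IAO charge, at B3LYP-D3(BJ)/def2-SVP. The calculation finds an N4-N9 bond order of 0.63 at the transition state and an N4-C7 bond order of 0.65. The two bonds of the chain show a C7-N8 bond order of 1.40 and an N8-N9 bond order of 1.19. In terms of progress, N4-N9 stands at 65% of its change in bond order, whereas N4-C7 stands at 46% of its change in bond order. On average the two forming and breaking bonds stand at 55% of their change in bond order. Where the saddle point lies on the path: the blind forecast that the transition state would be late does not hold: this is a central transition state.

The height of the step remains. For the energies, the level is M06-2X/def2-TZVP//B3LYP-D3(BJ)/def2-SVP in the gas phase and the energies are given in electronic energy, unless something else is named; a barrier is counted from the minimum at the reactant end of the path. Between reactant and product the computed path has a reaction energy in electronic energy between the minima at the two ends of the path at M06-2X/def2-TZVP//B3LYP-D3(BJ)/def2-SVP in the gas phase that comes to 47.1 kcal/mol. The climb to the saddle point comes out as an 85.0 kcal/mol barrier in electronic energy above the minimum at the reactant end of the path at M06-2X/def2-TZVP//B3LYP-D3(BJ)/def2-SVP in the gas phase. Against this number, the blind forecast of 62.0 kcal/mol for the barrier in electronic energy above the minimum at the reactant end of the path at M06-2X/def2-TZVP//B3LYP-D3(BJ)/def2-SVP in the gas phase lies 23.0 kcal/mol under the calculated value.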